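In `CO[C:9]1=[CH:1][C@H:7](c2ccoc2)[C:6]1=O>>CO[C:9](/[CH:1]=[CH:7]\c1ccoc1)=[C:6]=O`, C6-C7 breaks, C6-C9 and C1-C7 each rise to a double bond, and C9-C1 drops to a single bond; no two atoms that stand apart on the left become bonded on the right. As drawn, from left to right, this step is an electrocyclic ring opening of a cyclobutenone to a vinylketene. The molecule on the left has a four-membered ring of the carbons C9, C1, C7 and C6, with its ring double bond between C9 and C1. C6 is the carbonyl carbon of that ring, flanked by C9 and C7. C9 bears a methoxy group and C1 bears one hydrogen. C7 is a stereocentre that bears one hydrogen and a furan ring, attached through a furan carbon with no bond to the furan oxygen. The molecule on the right is an open chain that runs from the carbonyl oxygen through C6, C9, C1 and C7 to the furan ring. In it, C6 has just two neighbours, the oxygen and C9, with a double bond to each, and it is the central carbon of the ketene unit. The double bond at C1 and C7 is drawn with C9 and the furan ring cis to each other, and C7 is no longer a stereocentre. By reaction energy is meant the difference between the minima at the two ends of the path; all energies are electronic energies in the gas phase; both levels are run on one set of geometries, from B3LYP-D3(BJ)/def2-SVP. The reaction energy of this step is 9.3 kcal/mol at B3LYP-D3(BJ)/def2-SVP, 13.1 kcal/mol at ωB97M-V/def2-TZVP: a shift of +3.8 kcal/mol. For this class (127 counted steps), the same change of level shifts the reaction energy by +3.3 kcal/mol in the median, by +1.9 kcal/mol to +5.0 kcal/mol in eight of ten; among those counted, this step lies inside that span. For a further step of this class, the reaction energy at ωB97M-V/def2-TZVP is estimated as the one at B3LYP-D3(BJ)/def2-SVP plus 3.3 kcal/mol; 1.7 kcal/mol is the margin (how far that span reaches from its median); that margin is on the change of level alone; the margin, 1.7 kcal/mol, is more than half of the median's 3.3 kcal/mol: the rule tells which way the reaction energy shifts rather than by how much. Applied to this step, the rule turns 9.3 kcal/mol into 12.6 kcal/mol (plus 3.3 kcal/mol), against 13.1 kcal/mol at ωB97M-V/def2-TZVP, a gap of 0.5 kcal/mol, inside the margin; taken over unchanged, the value at B3LYP-D3(BJ)/def2-SVP would lie 3.8 kcal/mol from the one at ωB97M-V/def2-TZVP.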